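Take the step `CC(C)[C:6](=O)[NH:7][CH3:4]>>CC(C)[C:6](=O)[NH2+:7][CH2-:4]`, in which a hydrogen of the methyl group on nitrogen is found on the nitrogen itself in the product. How high is the barrier above the reactant, and what are the lengths of N7-H4 and C4-H4 at the transition state? The data set of Grambow, Pattanaik and Green reports no path followed down from this saddle point; it checked that the motion of the imaginary mode fits the bonds that change. The saddle point and the energies at ωB97X-D3/def2-TZVP are the set's: electronic energies in the gas phase, each side as the set optimised it. Ours, at B3LYP-D3(BJ)/def2-SVP on the set's geometries, are the bond orders (Wiberg, IAO basis), the IAO charges and any energy named at that level.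

Which bonds change? In the reactant H4 is bonded to C4, and C4 is bonded to N7. In the product the former H4 is bonded to N7, which carries a formal positive charge, and C4 carries a formal negative charge. So C4-H4 breaks and N7-H4 forms.

What kind of transition state does that give? C4 and N7 are neighbours, so H4, C4 and N7 form a ring of three atoms.

Where does H4 stand between its two partners? For comparison, the optimised structures have C4-H4 measuring 1.09 Å in the reactant and N7-H4 measuring 1.01 Å in the product. The saddle point shows 1.07 Å for N7-H4 and 1.53 Å for C4-H4 at the transition state.

How far have the bond orders changed there? On each bond's share: N7-H4 has made 71% of its change in bond order, and C4-H4 has made 75% of its change in bond order. On the position: the saddle point is late.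

Does charge collect on C4? The carbon carries -0.29 e on C4 in the reactant and -0.57 e on C4 at the transition state.

How does the product with its two formal charges compare in energy with the reactant? The calculation finds a reaction energy that comes to 79.4 kcal/mol.

How high is the climb? It comes out as a barrier of 99.0 kcal/mol above the reactant.

What holds the product against the way back? There is a reverse barrier of 19.6 kcal/mol above the product.

In short: a barrier of 99.0 kcal/mol above the reactant at ωB97X-D3/def2-TZVP; N7-H4 at 1.07 Å and C4-H4 at 1.53 Å at the transition state.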